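`c12c(oc([C:4](=O)[O-:5])c1)ccc(-c1cc(OC(F)(F)F)ccc1F)c2.C[CH2:9][Br:1]`

On the left of the arrow, O5 bears the formal negative charge and is bonded to C4. C4 also carries a doubly bonded oxygen and is joined to a ring carbon that stands next to the ring oxygen of a fused ring system. That system also bears a phenyl ring with a fluorine and a trifluoromethoxy group on it. In the bromoethane, C9 is a methylene carbon with a methyl group and Br1 on it. The whole step as drawn is `c12c(oc([C:4](=O)[O-:5])c1)ccc(-c1cc(OC(F)(F)F)ccc1F)c2.C[CH2:9][Br:1]>>c1c(OC(F)(F)F)cc(-c2ccc3c(c2)cc(o3)[C:4]([O:5][CH2:9]C)=O)c(c1)F.[Br-:1]`. In the product, O5-C9 is a new bond, C9-Br1 is lost, and Br1 stands alone as bromide with the formal negative charge.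

In kind, the step is a displacement of halide from an alkyl halide by a carboxylate.

How high is the barrier of this step, and does that question have one answer or several? Which kind of energy is quoted, and from which zero is it counted? Begin with one convention: energies are gas-phase electronic energy, counted from the separated molecules, if nothing else is said. The origin of the structures and energies is the neural network potential OrbMol v2. This step then has a barrier of 7.3 kcal/mol above the separated molecules, in electronic energy. The barrier is that of one initial conformer.

What changes when the kind of energy changes? The next kind on hand is free energy, with low modes treated after Grimme. In that treatment each vibration receives an entropy between that of a harmonic oscillator and that of a free rotor, nearer the rotor the softer the vibration, while zero-point energy and enthalpy stay harmonic. The same saddle point now has a barrier of 20.1 kcal/mol above the isolated molecules, in free energy (low modes after Grimme, at 298 K and 1 atm). Free energy in place of electronic energy lifts the barrier measured from the separated molecules by 12.8 kcal/mol.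

And where does the count begin? Two reactants that meet offer two zeros: the molecules apart, and the pair in contact. Taking the pair, the saddle point has a barrier of 19.7 kcal/mol above the complex of both partners, in electronic energy. Counting from the complex of both partners instead of the separate molecules adds 12.4 kcal/mol to the electronic barrier. Beside these stands a barrier of 20.3 kcal/mol above the complex of the two partners, in free energy. The potential was trained to match ωB97M-V with def2-TZVPD.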